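Methyl member: `CC(=O)OC[C:6](=[C:4]=[O:2])[C:3](C)=[O:9].C[C:7]#[CH:1]>>CC(=O)OC[c:6]1[c:4](=[O:2])[cH:1][c:7](C)[o:9][c:3]1C`

Methoxy member: `CC(=O)OC[C:6](=[C:4]=[O:2])[C:3](C)=[O:9].CO[C:7]#[CH:1]>>CO[c:7]1[o:9][c:3](C)[c:6](COC(C)=O)[c:4](=[O:2])[cH:1]1`

Each of the two reactions drawn here, read from left to right, is a [4+2] cycloaddition of an alpha-oxoketene with an alkyne to a 4H-pyran-4-one.

One change separates the two drawings: the group on C7 of the alkyne, a methyl group in the methyl member and a methoxy group in the methoxy member, bonded to C7 through its oxygen. Everything else in the two drawings is identical. C7 is a reacting atom and gains a bond, so the varied group stands directly on the reaction site. The alkyne's other carbon, C1, carries a hydrogen.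

The partner of the alkyne in both members is the alpha-oxoketene. Its central carbon, C6, is bonded to the ketene carbon C4, which carries O2; to the ketone carbon C3, which carries O9 and a methyl group; and to a methylene group bearing an acetate ester.

Two bonds form, O9-C7 and C4-C1, and neither reaction as drawn breaks a bond outright. O9-C3 drops to a single bond, C6-C4 drops to a single bond, and C3-C6 rises to a double bond. C7-C1 goes from triple to double.

Each product holds a six-membered ring with one ring oxygen. Going round it: O9, C3, C6, C4, C1, C7. C4 is now the ring ketone carbon with O2, C3 keeps its methyl group, C6 keeps the ester-bearing methylene, and C7, next to O9, keeps the varied group.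

The two barriers have the same kind of zero: the separated molecules; a gap is called only where it is larger than 1.0 kcal/mol; the numbers compared are electronic energies at B3LYP-D3(BJ)/def2-SVP; the geometries come from the gas phase for both media.

The barriers in the gas phase are 18.6 kcal/mol for the methyl member and 5.3 kcal/mol for the methoxy member; the gap is 13.3 kcal/mol, and the lower barrier is the methoxy member's.

For the methyl member the barrier in a conductor-like polarizable continuum model of acetonitrile is 20.2 kcal/mol, for the methoxy member it is 8.1 kcal/mol, a gap of 12.1 kcal/mol with the methoxy member as the lower.

Going from the gas phase to the conductor-like model of acetonitrile, the barrier of the methyl member moves by +1.6 kcal/mol, that of the methoxy member by +2.8 kcal/mol; the methoxy member's barrier less the methyl member's makes a gap of -13.3 kcal/mol before the change and of -12.1 kcal/mol after, a move of 1.2 kcal/mol.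

Across 299 counted pairs of 216 reactions in this class, the median size of a barrier's move is 2.6 kcal/mol, that of a gap's move 0.4 kcal/mol; 0.7 kcal/mol or less is the move of eight gaps in ten; where the gap is called in the gas phase, in 196 pairs, the order holds in the conductor-like model of acetonitrile in 170, turns in 2 and is too close to call in 24; this pair is among those counted.

For a further pair of this class, the gap in the gas phase carries over to the conductor-like model of acetonitrile as it is, within 0.7 kcal/mol in eight cases of ten; the barriers themselves move at least twice as far: 2.6 kcal/mol in the median against 0.4 kcal/mol; what is counted is what the change of medium does to a pair's gap, not the error of the continuum model.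

Here the gap moves by 1.2 kcal/mol, which is beyond the allowance of 0.7 kcal/mol; and the order stands: the lower barrier is the methoxy member's in the gas phase and in the conductor-like model of acetonitrile.

How often such an estimate holds was counted on some computed cases of the class; for further cases it may hold less often.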